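Student: Take `[O:4]=[C:5]=[CH2:7].CN(C)[C:9](=O)[NH:1]N>>CN(C)[C:9](=O)[CH2:7][C:5](=[O:4])[NH:1]N`: how far apart do the barriers of this step lie between two kinds of calculation, and what do I allow for on a next step of its kind?

Tutor: Start with the bonds: C7-C9 forms, N1-C5 forms, N1-C9 breaks, and C7-C5 drops to a single bond. The steps of one class all share one pattern of changing bonds between the same elements; in this step a carbon-carbon bond forms, a carbon-nitrogen bond forms, a carbon-nitrogen bond breaks and a carbon-carbon double bond becomes a single bond; the members are steps that start from two molecules, taken from a public data set and computed anew. The sorting looks at the changing bonds and at which of them share an atom, at nothing beyond in the molecules; the members hold up to 10 non-hydrogen atoms.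

Now the two molecules that carry those bonds. One partner is ketene, a chain of two carbons and one oxygen. Its central atom C5 bears no hydrogen and has two neighbours, with a double bond to O4 on one side and a double bond to C7 on the other. C7 is a methylene end with two hydrogens. The other partner is a semicarbazide. Its carbonyl carbon C9 has three neighbours: the carbonyl oxygen, a nitrogen with two methyl groups, and N1. N1 bears one hydrogen and an amino group, which makes it the inner nitrogen of a hydrazine unit. Neither molecule holds a ring or a formal charge as drawn.

At the saddle point, C5, C7, C9 and N1 form a ring of four atoms, and O4 lies outside it.

New in the product is the carbon chain that links the two former partners: the methylene carbon C7 now joins C9, which bears the carbonyl oxygen and the dimethylamino group, to C5, which bears O4 and N1. N1 and C9, neighbours in the reactant, now stand apart, bridged by C5 and C7. One end of the product is a dimethylamide, the other a hydrazide.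

The geometries come from B3LYP-D3(BJ)/def2-SVP; the barriers, electronic energies in the gas phase, count from the separated molecules. This step's barrier is 37.4 kcal/mol at M06-2X/def2-TZVP and 36.7 kcal/mol at ωB97M-V/def2-TZVP: it moves by -0.7 kcal/mol. That move has a median of -0.9 kcal/mol in its class (217 steps computed alike) and runs from -2.0 kcal/mol to +0.2 kcal/mol in eight of ten: this step lies inside that span. Here the allowance outweighs the class's median move, -0.9 kcal/mol; the barrier at ωB97M-V/def2-TZVP of a next step computed alike is estimated by its barrier at M06-2X/def2-TZVP with the class's median added, give or take 1.1 kcal/mol: of the steps counted, eight of ten or more bear that out. With nothing added this step's barriers at M06-2X/def2-TZVP and at ωB97M-V/def2-TZVP lie 0.7 kcal/mol apart; the sum with the median, 36.5 kcal/mol, is 0.2 kcal/mol off, within the allowance. This step is itself among the 217 steps counted.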